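`O=Cc1ccc([C:7]#[N+:1][S-:5])cc1.[CH:9]#[CH:8]`

Two bonds have to be made in this cycloaddition, C7-C9 and S5-C8, and neither exists in the starting molecules. C7-N1 and C9-C8 are both triple as drawn, and in the product each is a ring bond. For the formyl member the whole change is written `O=Cc1ccc([C:7]#[N+:1][S-:5])cc1.[CH:9]#[CH:8]>>O=Cc1ccc(-[c:7]2[n:1][s:5][cH:8][cH:9]2)cc1`. The chain C7, N1, S5 of `O=Cc1ccc([C:7]#[N+:1][S-:5])cc1` has its two ends open to the alkyne `[CH:9]#[CH:8]`: C9 pairs with C7, and C8 pairs with S5. As drawn, N1 carries the formal positive charge and S5 the formal negative charge, and in the product both are neutral ring atoms. The product `O=Cc1ccc(-c2ccsn2)cc1` carries a five-membered ring attached to a benzene ring.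

All four members share this chain and this alkyne. C7 stands on a benzene ring throughout, and what varies is the group on the ring carbon opposite the one bearing C7. Thus `O=Cc1ccc([C:7]#[N+:1][S-:5])cc1` carries the formyl group, `COCc1ccc([C:7]#[N+:1][S-:5])cc1` the methoxymethyl group, `[S-:5][N+:1]#[C:7]c1ccc(C2CC2)cc1` the cyclopropyl group and `CC(=O)Oc1ccc([C:7]#[N+:1][S-:5])cc1` the acetoxy group. The formyl and acetoxy groups each contain a carbonyl, and the other two contain none. The formyl, methoxymethyl and cyclopropyl groups are attached to the benzene ring through carbon, the acetoxy group through oxygen. In every member the benzene ring separates the varied group from C7, and none of the group's atoms takes part in a bond that changes.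

Two questions stay open. How high is the barrier, and does it shift when this remote group is exchanged? Do the carbonyl or the linking atom sort the members in any way?

Energies are given in electronic energy at ωB97M-V/def2-TZVP//B3LYP-D3(BJ)/def2-SVP in the gas phase, unless something else is named, and a barrier is counted from the separated molecules. In rising order of the barrier in electronic energy above the separated molecules at ωB97M-V/def2-TZVP//B3LYP-D3(BJ)/def2-SVP in the gas phase: the formyl member, 9.9 kcal/mol, and the acetoxy member, 10.3 kcal/mol, and the methoxymethyl member, 10.4 kcal/mol, and the cyclopropyl member, 10.5 kcal/mol, about the same. These barriers span a range of 0.6 kcal/mol between the lowest and the highest value of the barrier in electronic energy above the separated molecules at ωB97M-V/def2-TZVP//B3LYP-D3(BJ)/def2-SVP in the gas phase in the series.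

The next quantity to set beside the barriers is the reaction energy. In rising order of the reaction energy in electronic energy between the separate, relaxed molecules of the two sides at ωB97M-V/def2-TZVP//B3LYP-D3(BJ)/def2-SVP in the gas phase: the formyl member, -90.0 kcal/mol; the acetoxy member, -88.3 kcal/mol, and the methoxymethyl member, -88.0 kcal/mol, and the cyclopropyl member, -87.4 kcal/mol, about the same.

The transition state itself remains to be examined. The bond orders are of Wiberg's kind, in the IAO basis, at B3LYP-D3(BJ)/def2-SVP. On that measure, how far have the two new bonds come, and does one of them run in front? C7-C9 stands at 20% of its change in bond order at the transition state of the formyl member, and S5-C8 stands at 17% of its change in bond order. C7-C9 and S5-C8 are about equally far along at the transition state of the formyl member. Turning to the cyclopropyl member, C7-C9 stands at 20% of its change in bond order at the transition state of the cyclopropyl member, and S5-C8 stands at 18% of its change in bond order. C7-C9 and S5-C8 are about equally far along at the transition state of the cyclopropyl member. As for the place of this point on the path, the transition state is early in all four members.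

What remains is the distances between the atoms that are joining. The optimised structures have lengths of 2.28 Å for C7-C9 and 2.78 Å for S5-C8 at the transition state of the formyl member, beside lengths of 2.28 Å for C7-C9 and 2.76 Å for S5-C8 at the transition state of the acetoxy member. The remaining two have lengths of 2.27 Å for C7-C9 and 2.76 Å for S5-C8 at the transition state of the methoxymethyl member, and lengths of 2.27 Å for C7-C9 and 2.76 Å for S5-C8 at the transition state of the cyclopropyl member.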